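`Fc1cccc([C@@H:5]2[CH:6]=[CH:9][O:3]2)c1`

The bonds to be made and broken lie among O3, C5, C6 and C9 of this molecule: `Fc1cccc([C@@H:5]2[CH:6]=[CH:9][O:3]2)c1>>Fc1cccc(/[CH:5]=[CH:6]/[CH:9]=[O:3])c1`. The step drawn here, read from left to right, is a four-electron ring opening of a 2H-oxete.

The starting material holds a four-membered ring built from O3, C5, C6 and C9. O3 is the one ring oxygen, joined by single bonds to C5 and C9. C6 and C9 are the two alkene carbons of the ring, tied to each other by its double bond, and each of them carries one hydrogen. C5 is the saturated ring carbon. It stands between O3 and C6 and carries one hydrogen and a fluorophenyl group. With four different substituents C5 is a stereocentre, drawn as a single enantiomer. On the benzene ring, the fluorine stands meta to the carbon that holds C5.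

Every change falls on the four bonds of the small ring. O3-C5 breaks, and this opens the ring. The other three ring bonds stay in place and change their order. O3-C9 rises to a double bond. C5-C6 rises to a double bond. C6-C9 drops to a single bond. No pair of atoms ends up newly joined. The benzene ring, the fluorine and the hydrogens on C5, C6 and C9 stay where they are. No atom enters or leaves, and the two structures are isomers.

The product is an open chain with an aldehyde group at C9 and O3, where O3 now bears C9 alone. Its new carbon-carbon double bond lies between C5 and C6 and is drawn trans, with the fluorophenyl group on C5 and the aldehyde carbon on C6. C5 now carries three substituents and is no longer a stereocentre.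

In this class one molecule passes through the saddle point; level, geometries and harmonic frequencies: B3LYP-D3(BJ)/def2-SVP; an ideal gas, 298.15 K, 1 atm; barriers count from the reactant at its lowest located minimum. A Gibbs free energy of activation adds to the electronic barrier the changes in zero-point energy, thermal enthalpy and, times minus the temperature, entropy. This reaction's barrier: 17.1 kcal/mol in electronic energy, 16.5 kcal/mol in free energy; the correction is -0.6 kcal/mol. 212 reactions of the class are counted: their median correction is -1.9 kcal/mol, and four of five run from -2.6 kcal/mol to -1.0 kcal/mol; here it lies over that range. What to try on a further reaction of the class: take off 1.9 kcal/mol, allow a margin of 0.9 kcal/mol; at least four cases in five stayed inside that. For this reaction the median correction gives 15.2 kcal/mol, the computed barrier 16.5 kcal/mol: a gap of 1.3 kcal/mol, outside the margin.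

How often such an estimate holds was counted on some computed cases of the class; for further cases it may hold less often.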